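`CCO/[CH:5]=[CH:4]/[CH2:1][N:3]=[N+:6]=[N-:9]`

The bond to be made, N9-C5, and the bond to be broken, N3-C1, are read from the drawn reaction `CCO/[CH:5]=[CH:4]/[CH2:1][N:3]=[N+:6]=[N-:9]>>CCO[C@H:5]([CH:4]=[CH2:1])[N:9]=[N+:6]=[N-:3]`. The step drawn here, read from left to right, is a [3,3]-sigmatropic shift of an allylic azide (Winstein rearrangement).

The reactant is an open chain of three carbons, C1, C4 and C5, with an azide group at one end and an ethoxy group at the other. C1 is a methylene carbon that bears the azide through N3. C4 carries one hydrogen and is joined to C5 by a double bond, drawn trans, with C1 on one side and the ethoxy oxygen on the other. C5 carries one hydrogen besides that oxygen. The azide is a chain of three nitrogens, N3, N6 and N9: N6 is the central atom with a positive formal charge, and N9 is the terminal atom with the negative formal charge. N3-C1 breaks at the methylene carbon, and the terminal nitrogen N9 forms N9-C5 at the carbon that bears the oxygen. C1-C4 rises to a double bond, and C4-C5 drops to a single bond. Double bonds are drawn along the nitrogen chain on both sides of the arrow, so its two bonds carry no drawn change. In the product, C1 is the methylene end of a vinyl group on C5. C5 now bears a hydrogen, the ethoxy group, that vinyl group and the azide through N9, and it is drawn as a stereocentre. N3 is now the terminal nitrogen with the negative formal charge.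

The geometries come from B3LYP-D3(BJ)/def2-SVP; the barriers, electronic energies in the gas phase, count from the reactant at its lowest located minimum. The barrier of this step: 21.5 kcal/mol at B3LYP-D3(BJ)/def2-SVP; 19.3 kcal/mol at B3LYP-D3(BJ)/def2-TZVP; the move, -2.2 kcal/mol. In its class, 46 steps computed alike, the same change comes to -2.2 kcal/mol in the median and to between -2.6 kcal/mol and -1.6 kcal/mol in eight of ten: this step lies inside that span. In eight of ten or more of these steps the class's median, added to the barrier at B3LYP-D3(BJ)/def2-SVP, gave the barrier at B3LYP-D3(BJ)/def2-TZVP to within 0.6 kcal/mol: on a next step of the class computed alike allow for that much. On this step itself 21.5 kcal/mol with the median added gives 19.3 kcal/mol, 0.0 kcal/mol from the 19.3 kcal/mol at B3LYP-D3(BJ)/def2-TZVP: within that allowance; with nothing added the two barriers lie 2.2 kcal/mol apart; this step is itself among the 46 steps counted.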